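At the reactant end of the path no bond has started to change, and the two molecules are those on the left of the arrow in `Fc1cccc([N:5]=[N+:2]=[N-:8])c1.C[C:9](C)=[CH2:1]>>C[C:9]1(C)[N:5](c2cccc(F)c2)[N:2]=[N:8][CH2:1]1`.

As drawn, from left to right, this step is a 1,3-dipolar cycloaddition of an azide to an alkene.

What does the azide bring to the reacting atoms? It is a chain of three nitrogen atoms, N5, N2 and N8, with N2 in the middle. N5 is bonded to a carbon of a benzene ring, and N8 stands at the open end of the chain. As drawn, N2 carries a formal positive charge and N8 a formal negative charge. The aromatic group on N5 is a fluorophenyl group, with the fluorine meta to the ring carbon that bears N5.

What does the alkene bring? Its double bond joins C9 and C1. C9 carries two methyl groups. C1 is a methylene end, with two hydrogens and no other substituent.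

Which atoms meet? The two ends of the azide chain go to the two ends of the double bond. N5 bonds to C9, so N5-C9 forms, joining the nitrogen that bears the fluorophenyl group to the carbon that bears the two methyl groups. N8 bonds to C1, so N8-C1 forms, joining the open end of the chain to the methylene end. Two new bonds arise in the same step.

What becomes of the old bonds? C9-C1 drops to a single bond. N5-N2 drops to a single bond as well. N8-N2 is drawn as a double bond on both sides of the arrow. No bond is drawn as breaking outright.

What stands at the product end? The product is a neutral ring of five atoms, running C9, N5, N2, N8, C1 and back to C9. C9 keeps both methyl groups and now has four bonds to carbon and nitrogen. N5 keeps the fluorophenyl group, and C1 keeps its two hydrogens.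

Between these two ends lies the saddle point, where the reacting atoms form a ring of five atoms.

How far a bond has come means the share that it has made of its change in Wiberg bond order between the path's two ends; energies are electronic, at B3LYP-D3(BJ)/def2-SVP, in the gas phase, counted from the complex of the two partners.

This step's barrier is 19.9 kcal/mol and its reaction energy -19.1 kcal/mol.

The saddle point has N5-C9 at 2.26 Å (bond order 0.26) and N8-C1 at 2.06 Å (bond order 0.41).

There the two forming bonds have come 34% of their way on the mean; in its class, 434 steps computed alike, the median is 35% and eight of ten lie between 26% and 39%: this step lies inside that span.

Cut in two at their median reaction energy, -21.0 kcal/mol, these steps part so: the more downhill half has its saddle points at a median of 34%, the other half at 37%: in this class the bonds have come less far at the saddle points of the more downhill steps; this step is of the less downhill half.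

Beside two other classes computed alike, from the most downhill on, each with its median reaction energy and the median of how far the bonds have come at its saddle points: a 1,3-dipolar cycloaddition of a nitrone to an alkyne, 223 steps: -43.3 kcal/mol, 31%; this step's class, 434 steps: -21.0 kcal/mol, 35%; a cheletropic loss of carbon monoxide from a cyclic ketone to a diene, 333 steps: +28.4 kcal/mol, 58%.

Within 9 points of the median of this step's class: there lie eight of ten or more of its steps, and so much a next step of the class has to allow for; less far the more downhill that next step is.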